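Notes to self, the pair as drawn. The dimethoxyboryl member: `C[N+:8](=[CH2:7])[N-:4]C(=O)C(F)(F)F.COB(OC)[C:2]#[CH:3]>>COB(OC)[C:2]1=[CH:3][N:4](C(=O)C(F)(F)F)[N:8](C)[CH2:7]1`

The 4-fluorophenyl member: `C[N+:8](=[CH2:7])[N-:4]C(=O)C(F)(F)F.Fc1ccc([C:2]#[CH:3])cc1>>C[N:8]1[CH2:7][C:2](c2ccc(F)cc2)=[CH:3][N:4]1C(=O)C(F)(F)F`

Taken from left to right as drawn, each of the two reactions is a 1,3-dipolar cycloaddition of an azomethine imine to an alkyne.

One swap separates the two: the group on C2. The dimethoxyboryl member has a boron atom there, carrying two methoxy groups; the 4-fluorophenyl member has a benzene ring, attached through one ring carbon, with fluorine at the para position of that ring.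

Left-hand side of each member: two separate molecules. One is the azomethine imine, the same in both. Its C7 is a methylene end, double-bonded to N8, which bears a methyl group and the formal plus charge; N4, bonded to N8, bears the formal minus charge and a trifluoroacetyl group. The other is a terminal alkyne, with C2 triple-bonded to C3 and a hydrogen on C3.

Right-hand side of each member: one molecule with a five-membered ring and no formal charges. Going round the ring: C2, C3, N4, N8, C7, back to C2.

For both members, C7-C2 forms and N4-C3 forms. C7-N8 drops to a single bond. C2-C3 is triple on the left and double on the right. Both formal charges are gone.

On both sides the group sits on C2 itself, an atom whose bonds change: the alkyne carbon on the left, the ring carbon bonded to C7 and C3 on the right. The para fluorine of the 4-fluorophenyl member is further off.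

One definition serves both members: right-hand side less left-hand side, taken between the separate, relaxed molecules of the two sides; reaction energies are ranked with their signs, the more negative being the lower, and not ranked at 1.0 kcal/mol or less apart; the four numbers rest on the structures optimised at B3LYP-D3(BJ)/def2-SVP; the four reaction energies are electronic energies, computed for the gas phase.

The reaction energies at B3LYP-D3(BJ)/def2-SVP are -58.7 kcal/mol (the dimethoxyboryl member) and -61.4 kcal/mol (the 4-fluorophenyl member); the difference comes to 2.7 kcal/mol, and the lower value belongs to the 4-fluorophenyl member.

Taken at ωB97M-V/def2-TZVP, the reaction energy is -55.7 kcal/mol in the dimethoxyboryl member's case and -58.2 kcal/mol in the 4-fluorophenyl member's: the 4-fluorophenyl member is lower in reaction energy by 2.5 kcal/mol.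

The difference, the 4-fluorophenyl member's reaction energy less the dimethoxyboryl member's, is what a formal exchange would cost or give: the 4-fluorophenyl member's reaction forwards together with the dimethoxyboryl member's backwards.

The step from B3LYP-D3(BJ)/def2-SVP to ωB97M-V/def2-TZVP changes the reaction energy of the dimethoxyboryl member by +3.0 kcal/mol and that of the 4-fluorophenyl member by +3.2 kcal/mol; the difference between the two changes by 0.2 kcal/mol, from -2.7 kcal/mol to -2.5 kcal/mol.

For this class the count runs over 263 pairs, which draw on 257 reactions: one reaction energy shifts by 1.8 kcal/mol and a pair's difference by 0.5 kcal/mol (median sizes); in eight pairs out of ten the difference changes by 0.9 kcal/mol at most; 197 pairs can be ranked at B3LYP-D3(BJ)/def2-SVP, and at ωB97M-V/def2-TZVP the ranking is unchanged in 190, reversed in none and lost, as too close, in 7; this pair was itself counted for the class.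

Looking ahead to the next pair of this class, estimate the difference at ωB97M-V/def2-TZVP by the one at B3LYP-D3(BJ)/def2-SVP; eight times out of ten the two lie within 0.9 kcal/mol; of the 197 ranked pairs the ranking survives in 190; single reaction energies are shifted at least twice as much, 1.8 kcal/mol against 0.5 kcal/mol in the median; whether either level is right in itself, these counts do not say.

Held against that rule, this pair's difference changes by 0.2 kcal/mol, within the rule's 0.9 kcal/mol; and the 4-fluorophenyl member keeps the lower reaction energy from B3LYP-D3(BJ)/def2-SVP to ωB97M-V/def2-TZVP.

How often such an estimate holds was counted on some computed cases of the class; for further cases it may hold less often.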